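The groups on the reacting atoms can be read straight off the drawing: `[CH2:2]=[CH:8][CH:4]=[O:5].CCO[CH:3]=[CH2:9]>>CCO[C@H:3]1[CH2:2][CH:8]=[CH:4][O:5][CH2:9]1`. The step drawn here, read from left to right, is a hetero-Diels-Alder reaction of a heterodiene with an alkene. On the left, `[CH2:2]=[CH:8][CH:4]=[O:5]` is acrolein, an aldehyde: C4 carries the carbonyl oxygen O5 and one hydrogen and is joined to C8, and C8 is double-bonded to the methylene end C2. Its partner `[CH2:9]=[CH:3]OCC` is ethyl vinyl ether, with the ethoxy group on C3 and C3 double-bonded to the methylene end C9. On the right, `CCO[C@H:3]1[CH2:2][CH:8]=[CH:4][O:5][CH2:9]1` is a six-membered ring with one oxygen in it. The new bonds are C2-C3 and O5-C9. C2-C8, C4-O5 and C3-C9 each drop to a single bond, and C8-C4 rises to a double bond. In the ring, C3 bears the ethoxy group, stands between the methylene carbons C2 and C9, and is a stereocentre as drawn; O5 links C9 to C4. All energies are electronic energies in the gas phase; a reaction energy is the difference between the separate, relaxed molecules of the two sides; one set of geometries, optimised at B3LYP-D3(BJ)/def2-SVP, serves both levels. This step's reaction energy reads -21.5 kcal/mol at B3LYP/def2-SVP and -26.9 kcal/mol at B3LYP-D3(BJ)/def2-SVP: the reaction energy shifts by -5.4 kcal/mol. Within the class, over 174 counted steps, the shift has a median of -6.8 kcal/mol, eight of ten from -8.8 kcal/mol to -5.6 kcal/mol; this step is among those counted and lies over that span. Given a further step of the class, its reaction energy at B3LYP/def2-SVP less 6.8 kcal/mol stands for the one at B3LYP-D3(BJ)/def2-SVP, usually to within 2.0 kcal/mol, as far as that span reaches from the median; that margin is on the change of level alone. On this step: -21.5 kcal/mol less 6.8 kcal/mol gives -28.3 kcal/mol, where B3LYP-D3(BJ)/def2-SVP gives -26.9 kcal/mol; the difference, 1.4 kcal/mol, is inside the margin; a step beyond the span's end nearer the median can still lie inside the margin, which is the span's longer side.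

How often such an estimate holds was counted on some computed cases of the class; for further cases it may hold less often.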